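The forecaster could see the structures and which bonds change, and it could see no computed energy, length or bond order. The step as drawn is `F[C:10]([CH:6]=[C:9]=[O:5])=[O:4].C[C:2]#[CH:3]>>C[c:2]1[c:9](=[O:5])[cH:6][c:10](F)[o:4][cH:3]1`. As drawn, from left to right, this step is a [4+2] cycloaddition of an alpha-oxoketene with an alkyne to a 4H-pyran-4-one. Partner A is `[O:5]=[C:9]=[CH:6][C:10](=[O:4])F`, which bears O4, O5, C6, C9 and C10, and partner B is `[CH:3]#[C:2]C`, which bears C2 and C3. In partner A, C9 is the ketene carbon, double-bonded to O5 and to C6. C6 is bonded to C10, which carries the fluorine and is double-bonded to O4. In partner B, C2 carries the methyl group and is triple-bonded to C3. Two bonds form, O4-C3 and C9-C2. The product as drawn holds a six-membered ring with one ring oxygen. C9 keeps O5 as its carbonyl oxygen, and C10 keeps the fluorine.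

The forecaster judged C9 to be the most electrophilic site of partner A, and it reasoned that the fluorine on C10 would pull further density out of the four-atom unit. The forecaster reasoned that the methyl group on C2 should push some density toward the forming bond, so C9-C2 should be well along at the transition state, though the premise is probably mistaken, as the methyl group polarizes the triple bond toward the terminal carbon, C3. A neutral carbonyl oxygen meeting a terminal alkyne carbon should be slower, so O4-C3 was expected to lag and stay long. Ketene partners should react readily, and the fluorine should make partner A more electrophilic. Partner B should be a simple, poorly polarized alkyne with no strong donor, and its triple bond would have to bend substantially to enter the ring. The forecaster inferred a figure for the barrier from these opposing demands. The forecaster concluded that a strongly downhill step with one bond still long would have an early transition state.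

Geometry comes next. The optimised structure has C9-C2 measuring 2.09 Å at the transition state. The forecast of 2.02 Å for C9-C2 is 0.07 Å shorter than the calculated value and counts as a hit. At the oxygen end of the new ring, the calculation has O4-C3 measuring 2.24 Å. The forecast of 2.50 Å for O4-C3 is 0.26 Å longer than the calculated value. The finished ring has C9-C2 measuring 1.49 Å at the product end of the path, along with O4-C3 measuring 1.37 Å.

The bonding can be followed as well. Charges are IAO charges and bond orders are Wiberg bond orders in the IAO basis. For the two new bonds, the bond order of O4-C3 at the transition state, 0.16, is smaller than that of C9-C2, 0.35. Elsewhere in partner A the optimised structure has C10-C6 with a bond order of 1.21 at the transition state, O4-C10 with a bond order of 1.66 and C6-C9 with a bond order of 1.44. The ketene carbonyl has O5-C9 with a bond order of 1.92, and the alkyne has C3-C2 with a bond order of 2.46. How far have the new bonds come? C9-C2 has made 34% of its change in bond order, and O4-C3 has made 15% of its change in bond order. On average the two forming bonds stand at 24% of their change in bond order, with a synchronicity of 0.62 at the transition state. C9-C2 is further along than O4-C3 at the transition state, and along the path C9-C2 changes before O4-C3. The path runs in one stage. The blind forecast that the transition state would be early holds: this is an early transition state.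

Charges on the reacting carbons are the next question. The ketene carbon has C9 with a charge of 0.51 e at the reactant end of the path, then C9 with a charge of 0.41 e at the transition state. The terminal alkyne carbon has C3 with a charge of -0.24 e at the reactant end of the path, then C3 with a charge of -0.04 e at the transition state.

Now the energetics. Energies are given in electronic energy with zero-point energy at B3LYP-D3(BJ)/def2-SVP in the gas phase, unless something else is named, and a barrier is counted from the separated molecules. The frontier orbitals come first. Partner A has the HOMO of partner A at -7.9 eV and the LUMO of partner A at -2.3 eV. Partner B has the HOMO of partner B at -7.3 eV and the LUMO of partner B at 1.3 eV. Between the two molecules, the gap from the HOMO of partner B to the LUMO of partner A, 5.0 eV, is smaller than the gap from the HOMO of partner A to the LUMO of partner B, 9.2 eV. The step as a whole comes with a reaction energy in electronic energy with zero-point energy between the separate, relaxed molecules of the two sides at B3LYP-D3(BJ)/def2-SVP in the gas phase that comes to -43.0 kcal/mol. For the climb, the calculation has a barrier of 18.9 kcal/mol in electronic energy with zero-point energy above the separated molecules at B3LYP-D3(BJ)/def2-SVP in the gas phase. The blind forecast of 21.0 kcal/mol for the barrier in electronic energy with zero-point energy above the separated molecules at B3LYP-D3(BJ)/def2-SVP in the gas phase lies 2.1 kcal/mol over the calculated value. On the same geometries the more reliable ωB97M-V/def2-TZVP puts this step's barrier 8.2 kcal/mol higher than B3LYP-D3(BJ)/def2-SVP does. ωB97M-V/def2-TZVP also gives this step a reaction energy of -37.0 kcal/mol with zero-point energy.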